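`C[Si](C)(C)[C:6](=[CH2:3])[CH-:8][N+:4]#[C:7]C>>C[Si](C)(C)[C:6]1=[CH:8][N:4]=[C:7](C)[CH2:3]1`

`C[C:7]#[N+:4][CH-:8][C:6](F)=[CH2:3]>>C[C:7]1=[N:4][CH:8]=[C:6](F)[CH2:3]1`

The pair shown is made of two reactions of a single class: each time, from left to right as drawn, a 1,5-electrocyclisation of a C-vinyl nitrile ylide.

The single change between the two structures is the group on C6: a trimethylsilyl group in the trimethylsilyl member, a fluorine atom in the fluoro member. On the left-hand side of each reaction stands an open chain. Its terminal methylene carbon C3 is double-bonded to C6, and C6 is joined by a single bond to C8, a carbon with one hydrogen and a formal negative charge. C8 is bonded to N4, which bears a formal positive charge and a triple bond to C7, and C7 carries a methyl group. The right-hand side has no formal charges. Each product is a five-membered ring. Going round it, the atoms are C6, C8, N4, C7 and C3. The new bond is C7-C3, which closes the ring. No bond between two atoms is gone as drawn. C6-C3 drops to a single bond, C8-C6 rises to a double bond, and C7-N4 is triple on the left-hand side and double on the right-hand side. On both sides the changed group stands directly on C6, an atom whose drawn bonds change. C6 is next to C3, one end of the new bond.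

The reaction energies compared are electronic ones, for the gas phase; a difference of 1.0 kcal/mol or less is too close to call; above that, the lower reaction energy is the more negative or less positive one; both reaction energies are defined alike: the difference between the reactant and the product, each at its lowest located minimum, with the left-hand side subtracted; at neither level is a structure relaxed again: reactants and products stand as optimised at B3LYP-D3(BJ)/def2-SVP.

The reaction energies at B3LYP/def2-SVP are -43.3 kcal/mol (the trimethylsilyl member) and -35.2 kcal/mol (the fluoro member): the trimethylsilyl member is lower in reaction energy by 8.1 kcal/mol.

At B3LYP-D3(BJ)/def2-SVP the trimethylsilyl member shows a reaction energy of -42.3 kcal/mol, the fluoro member one of -36.7 kcal/mol, so that the trimethylsilyl member lies 5.6 kcal/mol lower.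

On paper, the fluoro member's reaction forwards and the trimethylsilyl member's backwards add up to an exchange, whose energy is the fluoro member's reaction energy less the trimethylsilyl member's.

The step from B3LYP/def2-SVP to B3LYP-D3(BJ)/def2-SVP changes the reaction energy of the trimethylsilyl member by +1.0 kcal/mol and that of the fluoro member by -1.5 kcal/mol; the difference was +8.1 kcal/mol and becomes +5.6 kcal/mol: a change of 2.5 kcal/mol.

From 108 reactions of this class 121 pairs were formed and counted: one reaction energy shifts by 0.9 kcal/mol and a pair's difference by 0.5 kcal/mol (median sizes); in eight pairs out of ten the difference changes by 0.9 kcal/mol at most; a lower member is named at B3LYP/def2-SVP in 87 pairs; at B3LYP-D3(BJ)/def2-SVP that member stays lower in 78, gives way in none, and the call is too close in 9; this pair was itself counted for the class.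

For a pair of the class that was not counted, carry the difference at B3LYP/def2-SVP over unchanged; eight times out of ten the difference at B3LYP-D3(BJ)/def2-SVP lies within 0.9 kcal/mol of that; the ranking is kept in 78 of 87 ranked pairs; one reaction energy alone shifts by 0.9 kcal/mol in the median, more than the 0.5 kcal/mol of a difference but short of double; the accuracy of either level is not what these counts test.

Carried over unchanged, this pair's difference would be off by 2.5 kcal/mol, outside the 0.9 kcal/mol allowed; the ranking is the same both times: the trimethylsilyl member lies lower at B3LYP/def2-SVP and at B3LYP-D3(BJ)/def2-SVP.

How often such an estimate holds was counted on some computed cases of the class; for further cases it may hold less often.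

On the same geometries the more reliable ωB97M-V/def2-TZVP gives reaction energies of -52.1 kcal/mol for the trimethylsilyl member and -45.7 kcal/mol for the fluoro member.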